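Let us write down the bonds that have to be made and broken in `C[O:3][C:8](C)(C)[C:7](C)(N)[C:9]#N>>C[C:7](N)=[C:8](C)C.C[O:3][C:9]#N`. O3-C9 forms, C7-C9 breaks, C8-O3 breaks, and C8-C7 rises to a double bond. Reading the left side of the board, O3 carries a methyl group and is bonded to C8, which also bears two methyl groups. Its neighbour C7 bears a methyl group, the amino group and the cyano carbon C9. On the right side stand `CC(C)=C(C)N` and `C[O:3][C:9]#N`, where C9 is bonded to O3. One molecule goes in and two come out.

At the saddle point the reacting atoms O3, C8, C7 and C9 form a ring of four atoms. We take that saddle point and the minima on both sides as optimised at B3LYP-D3(BJ)/def2-SVP, and every other level on our board is a single point on those geometries. How high does this saddle point stand? How far does that number differ from level to level? And what is the reaction energy at each level?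

One convention for the board: what follows is electronic energy at B3LYP-D3(BJ)/def2-SVP in the gas phase wherever nothing else is named, with each barrier counted from the minimum at the reactant end of the path.

The shifts come before the barriers. We start with the dispersion term, the one difference between B3LYP-D3(BJ)/def2-SVP and B3LYP/def2-SVP. At B3LYP-D3(BJ)/def2-SVP, in electronic energy, the D3(BJ) dispersion term moves the barrier, counted from the minimum at the reactant end of the path, by 0.7 kcal/mol, which counts as about the same. Next on the board stands M06-2X/def2-TZVP. Set against B3LYP-D3(BJ)/def2-SVP, M06-2X/def2-TZVP//B3LYP-D3(BJ)/def2-SVP raises the barrier, counted from the minimum at the reactant end of the path, by 10.5 kcal/mol, both in electronic energy in the gas phase. The remaining name is ωB97M-V/def2-TZVP. Set against B3LYP-D3(BJ)/def2-SVP, ωB97M-V/def2-TZVP//B3LYP-D3(BJ)/def2-SVP raises the barrier, counted from the minimum at the reactant end of the path, by 7.6 kcal/mol, both in electronic energy in the gas phase.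

Now we turn to the barriers themselves, level by level in the same order. In the calculation, the barrier in electronic energy above the minimum at the reactant end of the path in the gas phase, always with the saddle point and the minima on both sides as optimised at B3LYP-D3(BJ)/def2-SVP, comes to 65.2 kcal/mol at B3LYP-D3(BJ)/def2-SVP, 64.5 kcal/mol at B3LYP/def2-SVP, 75.7 kcal/mol at M06-2X/def2-TZVP and 72.8 kcal/mol at ωB97M-V/def2-TZVP.

That leaves our last question, the energy between the two ends of the path, and we keep the same order of levels. Our step as written comes to a 17.2 kcal/mol reaction energy in electronic energy between the minima at the two ends of the path at B3LYP-D3(BJ)/def2-SVP in the gas phase. Next comes a 13.8 kcal/mol reaction energy in electronic energy between the minima at the two ends of the path at B3LYP/def2-SVP//B3LYP-D3(BJ)/def2-SVP in the gas phase. Then we write a 21.6 kcal/mol reaction energy in electronic energy between the minima at the two ends of the path at M06-2X/def2-TZVP//B3LYP-D3(BJ)/def2-SVP in the gas phase. The board closes with a 22.6 kcal/mol reaction energy in electronic energy between the minima at the two ends of the path at ωB97M-V/def2-TZVP//B3LYP-D3(BJ)/def2-SVP in the gas phase.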